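What does it do to the barrier of a ring closure when the group on the carbon that takes up the oxygen changes from methyl to acetyl? The acetyl member starts from the diene `C=C/C=C/C(C)=O`, the methyl member from the diene `C=C/C=C/C`, and both meet the same aldehyde, `C=CC=O`. The reaction of the acetyl member, with its reacting atoms labelled, is `CC(=O)/[CH:1]=[CH:8]/[CH:3]=[CH2:4].C=C[CH:6]=[O:2]>>C=C[C@@H:6]1[CH2:4][CH:3]=[CH:8][C@@H:1](C(C)=O)[O:2]1`. The diene spans C1, C8, C3 and C4, and the aldehyde supplies C6 and O2. C4-C6 forms at one end of the diene, and C1-O2 forms at the other. C3-C8 rises to a double bond, while C4-C3, C8-C1 and C6-O2 each drop to a single bond. A ring of six atoms closes, with one oxygen in it and the vinyl group of the aldehyde left on C6. The varied group sits directly on C1, an atom that gains a bond in this step. C4, the other diene atom that gains a bond, stands at the opposite end of the diene. The acetyl group holds a carbonyl of its own, which stays untouched in this step.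

How high is the barrier in each member? Does the change act at C1-O2 alone, or at C4-C6 too? What charge does C1 carry? What follows is electronic energy at ωB97M-V/def2-TZVP on geometries from B3LYP-D3(BJ)/def2-SVP in the gas phase wherever nothing else is named, with each barrier counted from the separated molecules. In the calculation, going from the methyl member to the acetyl member raises the barrier in electronic energy above the separated molecules at ωB97M-V/def2-TZVP//B3LYP-D3(BJ)/def2-SVP in the gas phase by 3.3 kcal/mol, from 25.1 kcal/mol to 28.4 kcal/mol.

At each transition state the six reacting atoms form a ring, and its shape is exo. The charges are IAO charges and the bond orders are of Wiberg's kind, in the IAO basis, at B3LYP-D3(BJ)/def2-SVP. The bond to ask about is C1-O2, on the atom that carries the group, and then C4-C6. How far has each come in the two members, and how do the charges on the atoms around them compare? The two members are about the same in the share of its change in bond order that C4-C6 has made, the share of its change in bond order that C1-O2 has made, the charge on C4, the charge on C6 and the charge on O2, all at the transition state. At C1 itself, the atom bearing the group, the charge on C1 at the transition state of the methyl member, 0.04 e, is more positive than that at the transition state of the acetyl member, -0.04 e. As for the place of the saddle point on the path, the transition state is central in both members.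

Each step ends in a ring product, `C=C[C@@H]1CC=C[C@@H](C(C)=O)O1` for the acetyl member and `C=C[C@H]1CC=C[C@H](C)O1` for the methyl member. For these products, the reaction energy in electronic energy between the separate, relaxed molecules of the two sides at ωB97M-V/def2-TZVP//B3LYP-D3(BJ)/def2-SVP in the gas phase for the acetyl member, -22.3 kcal/mol, is higher than that for the methyl member, -24.4 kcal/mol. The two barriers can also be set side by side with the method behind the geometries: the barrier in electronic energy above the separated molecules at B3LYP-D3(BJ)/def2-SVP in the gas phase for the methyl member, 20.5 kcal/mol, is lower than that for the acetyl member, 23.8 kcal/mol.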